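`COC(=O)[C:7](S(C)(=O)=O)=[N+:4]=[N-:5].FC[C:9]#[CH:3]`

Look at C7: it carries an ester group and a methylsulfonyl group, and it is the carbon of the diazo unit, bound to N4, with N5 as the terminal nitrogen. Now look at the other molecule: C9 carries a fluoromethyl group, C3 carries a hydrogen, and a triple bond joins the two. Here is the step: `COC(=O)[C:7](S(C)(=O)=O)=[N+:4]=[N-:5].FC[C:9]#[CH:3]>>COC(=O)[C@@:7]1(S(C)(=O)=O)[N:4]=[N:5][CH:3]=[C:9]1CF`. The step drawn here, read from left to right, is a 1,3-dipolar cycloaddition of a diazo compound to an alkyne. Which bonds are new? Two bonds form, C7-C9 and N5-C3, and the ring of the product holds five atoms: C7, N4, N5, C3 and C9.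

How high should the barrier be? The forecaster reasoned that the ester and sulfonyl groups would stabilise the diazo compound and lower its nucleophilicity toward the alkyne. The forecaster thought that the fluoromethyl group would add little to the electrophilicity of the triple bond. It concluded that the main frontier interaction would be weakened on both sides, and that the barrier should stand somewhat above that of a well-matched pair. And the reaction energy? The forecaster reasoned that two new sigma bonds would be bought with one alkyne pi bond and the pi character of the diazo group. It expected the weak alkyne pi bond and the conjugated ring to favour the product, while the former diazo carbon should lose its conjugation. A clearly exothermic step was what it expected.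

Now to the calculation. The level is ωB97M-V/def2-TZVP//B3LYP-D3(BJ)/def2-SVP in the gas phase, the energies are given in electronic energy and a barrier is counted from the separated molecules, unless something else is named. The saddle point of this step lies at a 19.1 kcal/mol barrier above the separated molecules, in electronic energy at ωB97M-V/def2-TZVP//B3LYP-D3(BJ)/def2-SVP in the gas phase. On the height of that climb, the blind forecast of 24.0 kcal/mol for the barrier in electronic energy above the separated molecules at ωB97M-V/def2-TZVP//B3LYP-D3(BJ)/def2-SVP in the gas phase proved 4.9 kcal/mol too high.

What happens as you change the kind of energy? The next entry is a 20.0 kcal/mol barrier above the separated molecules, in electronic energy with zero-point energy at ωB97M-V/def2-TZVP//B3LYP-D3(BJ)/def2-SVP in the gas phase. Enthalpy comes next, with a 19.5 kcal/mol barrier above the separated molecules, in enthalpy at ωB97M-V/def2-TZVP//B3LYP-D3(BJ)/def2-SVP in the gas phase. The move to free energy brings a 33.1 kcal/mol barrier above the separated molecules, in free energy (harmonic, 1 atm) at ωB97M-V/def2-TZVP//B3LYP-D3(BJ)/def2-SVP in the gas phase. The treatment of low modes after Grimme places the entropy of each vibration between that of a harmonic oscillator and that of a free rotor, the softer the vibration the closer to the rotor, while zero-point energy and enthalpy stay harmonic. That treatment yields a 33.7 kcal/mol barrier above the separated molecules, in free energy (low modes after Grimme, 1 atm) at ωB97M-V/def2-TZVP//B3LYP-D3(BJ)/def2-SVP in the gas phase. Then comes the standard state, with a 31.2 kcal/mol barrier above the separated molecules, in free energy (harmonic, 1 M) at ωB97M-V/def2-TZVP//B3LYP-D3(BJ)/def2-SVP in the gas phase. Both changes at once give a 31.8 kcal/mol barrier above the separated molecules, in free energy (low modes after Grimme, 1 M) at ωB97M-V/def2-TZVP//B3LYP-D3(BJ)/def2-SVP in the gas phase.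

From where do you count? The two partners also form a complex, and this zero gives a 27.2 kcal/mol barrier above the complex of the two partners, in electronic energy at ωB97M-V/def2-TZVP//B3LYP-D3(BJ)/def2-SVP in the gas phase. In free energy, the same zero gives a 28.8 kcal/mol barrier above the complex of the two partners, in free energy (harmonic, 1 M) at ωB97M-V/def2-TZVP//B3LYP-D3(BJ)/def2-SVP in the gas phase.

How far apart do the two zeros lie? Counted from the complex of the two partners the barrier in electronic energy at B3LYP-D3(BJ)/def2-SVP in the gas phase is 12.8 kcal/mol higher than counted from the separated molecules. One caution: in a basis of this size each partner borrows the other's basis functions once the two are close, which lowers the complex and the transition state by a few kcal/mol against the separated molecules (basis-set superposition).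

Now to where the step leads. The path ends with a reaction energy that comes to -40.7 kcal/mol between the minima at the two ends of the path, in electronic energy at ωB97M-V/def2-TZVP//B3LYP-D3(BJ)/def2-SVP in the gas phase. The other count gives a reaction energy that comes to -50.1 kcal/mol between the separate, relaxed molecules of the two sides, in electronic energy at ωB97M-V/def2-TZVP//B3LYP-D3(BJ)/def2-SVP in the gas phase. The blind forecast of -40.0 kcal/mol for the reaction energy in electronic energy between the separate, relaxed molecules of the two sides at ωB97M-V/def2-TZVP//B3LYP-D3(BJ)/def2-SVP in the gas phase proved 10.1 kcal/mol too high.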